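`Fc1ccc([C:9]#[N+:3][O-:6])cc1.COC(=O)[C:1]#[C:7]C(F)(F)F`

The bonds to make and to rework are C9-C7, O6-C1, N3-O6, C9-N3 and C7-C1, in this reaction: `Fc1ccc([C:9]#[N+:3][O-:6])cc1.COC(=O)[C:1]#[C:7]C(F)(F)F>>COC(=O)[c:1]1[o:6][n:3][c:9](-c2ccc(F)cc2)[c:7]1C(F)(F)F`. The step drawn here, read from left to right, is a 1,3-dipolar cycloaddition of a nitrile oxide to an alkyne.

The left-hand molecule is a para-fluorophenyl nitrile oxide. Its chain runs from the aryl ring to C9, from C9 to N3 by a triple bond, and from N3 to O6 by a single bond, with a formal plus charge on N3 and a formal minus charge on O6. The molecule as a whole carries no net charge. The fluorine sits on the aryl ring, opposite the carbon that holds C9, and no bond to it changes. The partner is an alkyne with no hydrogen on either end. C1 carries a methyl ester group, joined through its carbonyl carbon, and C7 carries a trifluoromethyl group. A triple bond joins C1 and C7.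

I read the job as joining the two ends of the nitrile oxide to the two ends of the alkyne, and the drawing fixes which end goes where. C9-C7 is a new bond, linking the aryl-bearing carbon to the carbon with the trifluoromethyl group. O6-C1 is the other new bond, linking oxygen to the carbon with the ester. C9-N3 is drawn as a double bond in the product, and so is C7-C1. N3-O6 is drawn as a single bond on both sides, and the formal charges are gone.

The product has a new five-membered ring of C1, O6, N3, C9 and C7. C1 now bears the ester group and O6, C7 the trifluoromethyl group, and C9 the para-fluorophenyl group.

Electronic energies in the gas phase, barriers from the separated molecules; both levels on geometries from B3LYP-D3(BJ)/def2-SVP. -7.8 kcal/mol: by so much this step's barrier moves from B3LYP/def2-SVP, 12.7 kcal/mol, to B3LYP-D3(BJ)/def2-SVP, 4.9 kcal/mol. Among the 118 steps of its class computed alike the median move is -6.8 kcal/mol; between -8.5 kcal/mol and -5.2 kcal/mol lie eight of ten: this step lies inside that span. Add the class's median to a barrier at B3LYP/def2-SVP: in eight of ten or more of these steps the sum lay within 1.7 kcal/mol of the barrier at B3LYP-D3(BJ)/def2-SVP; on a next step of the class allow for as much. For this step too the sum came within the allowance: 5.9 kcal/mol, 1.0 kcal/mol from its barrier at B3LYP-D3(BJ)/def2-SVP; without the median added the miss is 7.8 kcal/mol; this step is itself among the 118 steps counted.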